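In `C[C:5]([CH3:8])=[C:9](C)/[CH:1]=[N:4]/C(F)(F)F>>C[C:5](=[CH2:8])/[C:9](C)=[CH:1]\[NH:4]C(F)(F)F`, the bond H8-N4 has to be made and the bond H8-C8 has to be broken. Those are the only two bonds that a hydrogen atom changes. C8 starts as a methyl carbon on C5, and C5 also carries a second methyl group. C5 is double-bonded to C9, which carries a methyl group of its own and is joined to C1. C1 is double-bonded to N4, and N4 carries the trifluoromethyl group. H8 therefore has to get from one end of the chain C8, C5, C9, C1, N4 to the other. The drawing also asks for a shift of the double bonds along that chain. C8-C5 rises to a double bond and C5-C9 drops to a single bond. C9-C1 rises to a double bond and C1-N4 drops to a single bond.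

As drawn, from left to right, this step is a [1,5] sigmatropic shift of hydrogen from a methyl group, cis to the imine carbon and facing the lone pair of nitrogen, to the nitrogen of a 1-azadiene, giving a dienamine.

How high is the pass that H8 has to cross? What happens to that height when we leave bare electronic energy for zero-point energy, enthalpy and free energy? What do the low modes and the standard state do to it? And which minimum is the count made from?

Unless the sentence names something else, read every energy as electronic energy at ωB97M-V/def2-TZVP on geometries from B3LYP-D3(BJ)/def2-SVP in the gas phase and every barrier as measured from the reactant at its lowest located minimum.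

Start with the bare electronic energy, where the calculation finds a barrier that comes to 28.7 kcal/mol in electronic energy above the reactant at its lowest located minimum at ωB97M-V/def2-TZVP//B3LYP-D3(BJ)/def2-SVP in the gas phase. Zero-point energy comes next, and with it the step shows a barrier that comes to 25.7 kcal/mol in electronic energy with zero-point energy above the reactant at its lowest located minimum at ωB97M-V/def2-TZVP//B3LYP-D3(BJ)/def2-SVP in the gas phase.

The enthalpy of activation is the heat that has to go into a mole of reactant at constant pressure to bring it to the saddle point. For this step the computed figure is a barrier that comes to 25.1 kcal/mol in enthalpy above the reactant at its lowest located minimum at ωB97M-V/def2-TZVP//B3LYP-D3(BJ)/def2-SVP in the gas phase.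

Free energy is what many of us plan with, and here the step carries a barrier that comes to 26.6 kcal/mol in free energy (harmonic, 1 atm) above the reactant at its lowest located minimum at ωB97M-V/def2-TZVP//B3LYP-D3(BJ)/def2-SVP in the gas phase. With the low modes handled after Grimme, the calculation arrives at a barrier that comes to 26.4 kcal/mol in free energy (low modes after Grimme, 1 atm) above the reactant at its lowest located minimum at ωB97M-V/def2-TZVP//B3LYP-D3(BJ)/def2-SVP in the gas phase. Now the standard state: with harmonic modes the step carries a barrier that comes to 26.6 kcal/mol in free energy (harmonic, 1 M) above the reactant at its lowest located minimum at ωB97M-V/def2-TZVP//B3LYP-D3(BJ)/def2-SVP in the gas phase. With the Grimme treatment it carries a barrier that comes to 26.4 kcal/mol in free energy (low modes after Grimme, 1 M) above the reactant at its lowest located minimum at ωB97M-V/def2-TZVP//B3LYP-D3(BJ)/def2-SVP in the gas phase.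

Every one of these numbers belongs to one and the same saddle point. What about the starting point of the count? The path has a minimum of its own at its start, and the calculation assigns the step a barrier that comes to 28.7 kcal/mol in electronic energy above the minimum at the reactant end of the path at ωB97M-V/def2-TZVP//B3LYP-D3(BJ)/def2-SVP in the gas phase.

Where does the step lead? The path ends with a reaction energy that comes to 1.7 kcal/mol in electronic energy between the minima at the two ends of the path at B3LYP-D3(BJ)/def2-SVP in the gas phase. The step closes with a reaction energy that comes to 0.8 kcal/mol in electronic energy between the minima at the two ends of the path at ωB97M-V/def2-TZVP//B3LYP-D3(BJ)/def2-SVP in the gas phase.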